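`CC1([CH3:2])NC[C:3]1=[O:4]`

At the saddle point the bonds change in a ring of four atoms, H2, C2, C3 and O4, in this step: `CC1([CH3:2])NC[C:3]1=[O:4]>>C[C@@]12NC[C@:3]1([OH:4])[CH2:2]2`. A carbon-carbon bond forms, a hydrogen-oxygen bond forms, a carbon-hydrogen bond breaks and a carbon-oxygen double bond becomes a single bond: this step and the other members of its class, steps that start from one molecule, taken from two public data sets and computed anew, share this pattern of bonds. The class takes in which changing bonds share an atom and leaves out all else in a structure; in size the members go up to 10 non-hydrogen atoms.

The reactant `CC1([CH3:2])NC[C:3]1=[O:4]` is a ketone on a four-membered ring of one nitrogen and three carbons. C3 is the carbonyl carbon of that ring, double-bonded to O4, and its two ring neighbours are a methylene carbon and a quaternary carbon. The quaternary carbon is bonded to the ring nitrogen, which bears one hydrogen, and it carries two methyl groups. C2 is the carbon of one of these methyl groups, and H2 is one of its three hydrogens. C2 and C3 are both bonded to the quaternary carbon, with no bond between them in the reactant. C2-H2 breaks, and O4-H2 forms on the carbonyl oxygen. C2-C3 forms, joining the methyl carbon to the carbonyl carbon, and C3-O4 drops to a single bond. The product `C[C@]12[CH2:2][C@@:3]1([OH:4])CN2` has a new three-membered ring of C2, C3 and the quaternary carbon, which shares the bond between C3 and the quaternary carbon with the four-membered ring. C2 is a methylene carbon in it, and C3 bears a hydroxyl group made of O4 and the former H2.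

One level throughout, B3LYP-D3(BJ)/def2-SVP, geometries and harmonic frequencies included; 298.15 K, an ideal gas at 1 atm; in this class one molecule passes through the saddle point; each barrier is taken from the minimum at the reactant end of the path. A free energy of activation holds more than the electronic barrier: the changes in zero-point energy and thermal enthalpy, and the entropy change times minus the temperature. This step's barrier goes from 95.4 kcal/mol in electronic energy to 92.3 kcal/mol in free energy: by -3.1 kcal/mol. Four in five of 96 counted steps of the class show a correction from -3.3 kcal/mol to -1.1 kcal/mol, median -2.3 kcal/mol; this step's correction lies inside that range. The rule to carry over: electronic barrier less 2.3 kcal/mol gives the barrier in free energy, within 1.2 kcal/mol for at least four in five counted steps. Tried on this step: 95.4 kcal/mol with 2.3 kcal/mol taken off comes to 93.1 kcal/mol; the calculation gives 92.3 kcal/mol: 0.8 kcal/mol off, inside the margin.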